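How high is the barrier when a carbon hops from one nitrogen to its neighbour, and how much does that number depend on the level of theory?

Let us begin with the drawing, because it tells you a lot: `C/N=[C:4](\C)[N+:9]([NH-:7])=[C:3](C)C>>C/N=[C:4](\C)[NH:7][N:9]=[C:3](C)C`. On the left, N9 carries the positive charge and has three neighbours: N7, C3 and C4. N7 is an NH group with the negative charge. C3 bears two methyl groups and is double-bonded to N9. C4 bears one methyl group and is double-bonded to a nitrogen that carries a methyl group of its own.

Now look at the right side. N7-C4 forms and C4-N9 breaks, so C4 has moved over to the neighbouring nitrogen, taking its methyl group and its nitrogen partner along. The product carries no formal charges, and the hydrogen stays on N7.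

That leaves two questions. How high is the saddle point between these structures, and where does the path end relative to its start? How far do those numbers shift from one level to another?

The saddle point and the minima on both sides were optimised at B3LYP-D3(BJ)/def2-SVP, and each further level below is a single point on those geometries.

Barriers are counted from the minimum at the reactant end of the path; unless something else is named they are given in electronic energy, in the gas phase, at B3LYP-D3(BJ)/def2-SVP. For this carbon shift, the calculation gives a 29.8 kcal/mol barrier in electronic energy above the minimum at the reactant end of the path at B3LYP-D3(BJ)/def2-SVP in the gas phase. The path ends with a reaction energy of -35.9 kcal/mol in electronic energy between the minima at the two ends of the path at B3LYP-D3(BJ)/def2-SVP in the gas phase.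

Take away the dispersion term and keep the basis set: the next level is B3LYP/def2-SVP. The saddle point now comes out with a 29.0 kcal/mol barrier in electronic energy above the minimum at the reactant end of the path at B3LYP/def2-SVP//B3LYP-D3(BJ)/def2-SVP in the gas phase. On those same geometries, the two ends of the path come out with a reaction energy of -38.0 kcal/mol in electronic energy between the minima at the two ends of the path at B3LYP/def2-SVP//B3LYP-D3(BJ)/def2-SVP in the gas phase. At B3LYP-D3(BJ)/def2-SVP, in electronic energy, the D3(BJ) dispersion term moves the barrier, counted from the minimum at the reactant end of the path, by 0.8 kcal/mol, which counts as about the same.

One more level remains, again a single point on the same geometries. For the saddle point, the calculation now has a 29.3 kcal/mol barrier in electronic energy above the minimum at the reactant end of the path at ωB97M-V/def2-TZVP//B3LYP-D3(BJ)/def2-SVP in the gas phase. The two ends of the path are separated by a reaction energy of -35.4 kcal/mol in electronic energy between the minima at the two ends of the path at ωB97M-V/def2-TZVP//B3LYP-D3(BJ)/def2-SVP in the gas phase. In electronic energy in the gas phase, the change from B3LYP-D3(BJ)/def2-SVP to ωB97M-V/def2-TZVP//B3LYP-D3(BJ)/def2-SVP moves the barrier, counted from the minimum at the reactant end of the path, by 0.5 kcal/mol, which counts as about the same.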